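Which gives way first here, the nitrogen-nitrogen bond or the bond from the ring carbon to the acyl carbon?

The step as drawn is `C[N+:6](C)(C)[N-:2][C:4](=[O:8])[C:1]1(C(=O)C(F)(F)F)CC1>>C[N:6](C)C.O=C(C(F)(F)F)[C:1]1([N:2]=[C:4]=[O:8])CC1`. As drawn, from left to right, this step is a Curtius-type rearrangement of an N-acyl aminimide, the carbon group passing from the acyl carbon to nitrogen as the tertiary amine leaves.

The molecule carries a three-membered carbon ring. C1 is a ring atom, and it holds both the acyl carbon C4 and a trifluoroacetyl group. C4 bears O8 and N2. N2, formally negative, is joined to N6, formally positive, and N6 carries three methyl groups. Reading across the arrow, C1-N2 forms, C1-C4 and N2-N6 break, and C4-N2 rises to a double bond. The ring stays whole, and N6 departs with its methyl groups. That leaves several questions open. Does the path stop anywhere, say at a species that has lost the amine while C1 still holds C4? How far has each bond got at the top of the climb? Which nitrogen takes up charge as the amine goes?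

On the first of these, the path runs in one stage. The bond orders are of Wiberg's kind, in the IAO basis and the charges are IAO charges, at B3LYP-D3(BJ)/def2-SVP. At the top of the path the structure has lengths of 1.92 Å for C1-N2 and 1.74 Å for C1-C4 and 2.18 Å for N2-N6 at the transition state. For comparison, the path opens with an N2-N6 distance of 1.45 Å at the reactant end of the path and a C1-C4 distance of 1.51 Å. It closes with a C1-N2 distance of 1.41 Å at the product end of the path.

Measured by bond order, N2-N6 has covered 73% of the way to its product bond order at the transition state, and C1-C4 has covered 45% of the way to its product bond order. For the new bond, C1-N2 has covered 36% of the way to its product bond order. On the opening question, along the path N2-N6 changes before C1-C4. Along the path C1-N2 lags behind N2-N6, and the saddle point is central.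

Now the charge on the two nitrogens. The calculation sets N6 with a charge of 0.17 e at the reactant end of the path beside N6 with a charge of -0.12 e at the transition state. For the other nitrogen it sets N2 with a charge of -0.47 e at the reactant end of the path beside N2 with a charge of -0.32 e at the transition state.

What does this cost? Energies are given in free energy (harmonic, 1 M) at ωB97M-V/def2-TZVP//B3LYP-D3(BJ)/def2-SVP in the gas phase and a barrier is counted from the minimum at the reactant end of the path, unless something else is named. The calculation gives a barrier that comes to 37.0 kcal/mol above the minimum at the reactant end of the path, in free energy (harmonic, 1 M) at ωB97M-V/def2-TZVP//B3LYP-D3(BJ)/def2-SVP in the gas phase. The end of the step comes with a -19.8 kcal/mol reaction energy between the minima at the two ends of the path, in free energy (harmonic, 1 M) at ωB97M-V/def2-TZVP//B3LYP-D3(BJ)/def2-SVP in the gas phase.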